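At the reactant end of the path, before any bond has started to change, every atom of this step belongs to a single molecule, a cyclic ketone that also carries a carbon-carbon double bond in its ring. That molecule is `CC1=C(Br)CC(=O)C1`. With labels on the reacting atoms, the step is drawn as `C[C:5]1=[C:1](Br)[CH2:7][C:8](=[O:4])[CH2:6]1>>C[C:5]([C:1](Br)=[CH2:7])=[CH2:6].[C-:8]#[O+:4]`. The step drawn here, read from left to right, is a cheletropic loss of carbon monoxide from a cyclic ketone to a diene.

Take the ring of the ketone atom by atom. It has five members: C8, C7, C1, C5 and C6, closing back on C8. C8 is the carbonyl carbon, doubly bonded to O4 and joined on its two sides to the methylene carbons C7 and C6. C7 links C8 to C1, and C6 links C8 to C5. C1 and C5 share the ring's carbon-carbon double bond. C1 bears a bromine atom and C5 bears a methyl group. Each of these two alkene carbons has one methylene neighbour in the ring: C7 beside C1, C6 beside C5. The two sides of the ring differ as drawn: the way from C8 through C7 reaches the carbon with the bromine atom, and the way from C8 through C6 reaches the carbon with the methyl group.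

Between the two ends of the path, two bonds break and none forms. C7-C8 breaks and C6-C8 breaks, both at the carbonyl carbon. C8 departs with O4 as carbon monoxide, `[C-:8]#[O+:4]`, drawn with a formal negative charge on C8 and a formal positive charge on O4. C8-O4, a double bond in the ketone, is a triple bond as drawn in carbon monoxide. The other four ring carbons stay connected as a chain, C7, C1, C5, C6. C7-C1, a single bond in the ketone, rises to a double bond, and C5-C6 likewise rises to a double bond, while C1-C5 drops to a single bond. The open-chain product is the diene `[CH2:6]=[C:5](C)[C:1](=[CH2:7])Br`, in which C6 and C7 are terminal methylene carbons. The bromine atom stays on C1 and the methyl group stays on C5, the two inner carbons of the diene. The step takes one molecule to two.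

At B3LYP-D3(BJ)/def2-SVP in the gas phase: electronic energies, counted from the minimum at the reactant end of the path; a bond's progress is the share made of its change in Wiberg bond order between the path's two ends. The barrier comes to 56.1 kcal/mol, the reaction energy to +31.0 kcal/mol. The saddle point in numbers: C7-C8 2.12 Å (bond order 0.41) and C6-C8 2.13 Å (bond order 0.41). On the mean the two breaking bonds have come 58% of their way at the saddle point; the 333 steps of its class computed alike show a median of 58%, eight of ten between 56% and 60%: this step lies inside that span. Of these steps the half with a reaction energy of +28.4 kcal/mol or under has its saddle points at a median of 57%, the other half at 58%: within a point of each other: in this class the two halves do not part; this step is of the more uphill half. Its class beside two others computed alike, in the order of their median reaction energies; each gives that median and the median of how far the bonds have come at the saddle points: 46 steps of the kind a 1,3-dipolar cycloaddition of a nitrile ylide to an alkyne: -91.5 kcal/mol, 16%; 32 steps of the kind a cycloreversion of a primary ozonide to a carbonyl oxide and a carbonyl compound: -10.1 kcal/mol, 54%; this step's own class, 333 steps: +28.4 kcal/mol, 58%. Eight of ten or more of the steps of this step's class keep within 2 points of its median; allow for as much on a next step of the class. On the same geometries the more reliable ωB97M-V/def2-TZVP gives this step a reaction energy of +26.3 kcal/mol. At ωB97M-V/def2-TZVP the median reaction energy for this step's class would be about +24 kcal/mol in place of +28.4 kcal/mol.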